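`CCC/[C:8](C)=[S+:4]/[O-:3].FC(F)[C:1]#[CH:5]`

Either C8-C1 and O3-C5 form, or C8-C5 and O3-C1 form: these are the two pairs of new bonds open to `CCC/[C:8](C)=[S+:4]/[O-:3]` and `[CH:5]#[C:1]C(F)F`. In each case C8-S4 drops to a single bond, and C1-C5, drawn as a triple bond in the starting structure, is drawn as a double bond in the product. The molecule with sulfur carries a chain of three atoms: C8 holds a propyl and a methyl group and is doubly bonded to S4, which has a formal positive charge, and S4 is singly bonded to O3, which has a formal negative charge. In the other molecule, C1 holds the difluoromethyl group and C5 holds a hydrogen. C8 and O3, the two ends of the chain, each take one carbon of the triple bond, and a ring of five atoms closes.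

The fork lies in which carbon goes where. On the substituted carbon at carbon path, C1 bonds to C8 and C5 bonds to O3: `CCC/[C:8](C)=[S+:4]/[O-:3].FC(F)[C:1]#[CH:5]>>CCC[C@:8]1(C)[S:4][O:3][CH:5]=[C:1]1C(F)F`. On the substituted carbon at oxygen path, C1 bonds to O3 and C5 bonds to C8: `CCC/[C:8](C)=[S+:4]/[O-:3].FC(F)[C:1]#[CH:5]>>CCC[C@@:8]1(C)[S:4][O:3][C:1](C(F)F)=[CH:5]1`. The two products, `CCC[C@:8]1(C)[S:4][O:3][CH:5]=[C:1]1C(F)F` and `CCC[C@:8]1(C)[CH:5]=[C:1](C(F)F)[O:3][S:4]1`, carry the difluoromethyl group at different ring positions: on the ring carbon bonded to C8 in the one, on the ring carbon bonded to O3 in the other. What are the lengths of the new bonds at each transition state? How high is each barrier, and does the calculation separate the two paths?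

At each transition state the reacting atoms form a ring of five atoms. One optimised structure has 2.40 Å for C8-C1 and 1.98 Å for O3-C5 at the transition state of the substituted carbon at carbon path, and the other has 2.20 Å for C8-C5 and 2.18 Å for O3-C1 at the transition state of the substituted carbon at oxygen path.

Now the energies. Barriers are counted from the separated molecules; unless something else is named they are given in electronic energy, in the gas phase, at ωB97M-V/def2-TZVP//B3LYP-D3(BJ)/def2-SVP. From this common zero, the barrier in electronic energy above the separated molecules at ωB97M-V/def2-TZVP//B3LYP-D3(BJ)/def2-SVP in the gas phase on the substituted carbon at oxygen path, 21.5 kcal/mol, and that on the substituted carbon at carbon path, 21.5 kcal/mol, are about the same. Expressed as a gap, the barrier in electronic energy above the separated molecules at ωB97M-V/def2-TZVP//B3LYP-D3(BJ)/def2-SVP in the gas phase of the substituted carbon at carbon path and that of the substituted carbon at oxygen path lie 0.0 kcal/mol apart, which counts as about the same. For the fork as a whole, the substituted carbon at oxygen path and the substituted carbon at carbon path lie too close to name a winner.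

What do the two transition states share, and where do they part? The bond orders are of Wiberg's kind, in the IAO basis, at B3LYP-D3(BJ)/def2-SVP. How far have the forming bonds come on that measure? The two paths are about the same in the mean share of their change in bond order that the two forming bonds have made and the synchronicity, all at the transition state. As for the place of the saddle points along the way from the starting molecules to the rings, the transition state is early in both paths.

The two rings remain to be set side by side. For the products, the reaction energy in electronic energy between the separate, relaxed molecules of the two sides at ωB97M-V/def2-TZVP//B3LYP-D3(BJ)/def2-SVP in the gas phase on the substituted carbon at oxygen path, -51.8 kcal/mol, is higher than that on the substituted carbon at carbon path, -53.3 kcal/mol. A second pair of barrier values completes the comparison: the barrier in electronic energy above the separated molecules at B3LYP-D3(BJ)/def2-SVP in the gas phase on the substituted carbon at carbon path, 10.6 kcal/mol, is lower than that on the substituted carbon at oxygen path, 12.2 kcal/mol.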